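`[Rh+2:6]<-1<-2<-3<-4(<-[n:2]5c(-c6[cH:4]c7c(c(c6)OC)nc(O)cc7C)cccc5)(<-[c]5([c-]4([c]1(C)[c]3(C)[c]25C)C)C)[O:3]C(=[O:1])C`

The organic partner is a pyridine ring joined through a carbon to a fused two-ring aromatic that carries methoxy, hydroxy and methyl groups, and it sits on Rh6 through the pyridine nitrogen N2: `[Rh+2:6]<-1<-2<-3<-4(<-[n:2]5c(-c6[cH:4]c7c(c(c6)OC)nc(O)cc7C)cccc5)(<-[c]5([c-]4([c]1(C)[c]3(C)[c]25C)C)C)[O:3]C(=[O:1])C>>[Rh+2:6]<-1<-2<-3<-4<-5([c:4]6c7c(nc(O)cc7C)c(cc6-c6[n:2]5cccc6)OC)(<-[O:3]=C(C)[OH:1])<-[c]5([c-]4([c]1(C)[c]2([c]35C)C)C)C`. The step is a metalation of an aromatic carbon by rhodium, with the proton passed to a bound carboxylate. In the drawing Rh6-C4 and H4-O1 form while C4-H4 breaks. OrbMol v2 (a neural network potential) supplied both geometries and energies. At the start Rh6 carries pentamethylcyclopentadienyl and acetate. O3 is the acetate oxygen on the metal, and O1 is the carbonyl oxygen of the same group. H4 sits on C4, the ring carbon next to the one carrying the pyridine. At the start C4 is within reach of Rh6, a contact that is not drawn. The finished bond completes a five-membered ring of Rh6, N2, the two carbons joining the aromatic rings, and C4. In the end drawing the former H4 sits on O1, and the acid stays on Rh6 through O3, now its carbonyl oxygen. Arrows mark ligand atoms that lend electrons to the metal, and neighbouring carbons with arrows are held side-on as one unit. The whole is a singly charged cation, computed without a counterion. The start is the form with one carboxylate arm free, and the cost of reaching it from the chelate is left out. This is one step of the cycle, from a complex treated as already formed.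

The forecaster saw the kind of step, the drawing and a short note on the start, and no number. It reasoned that the start was already well set up, with C4 touching the cationic metal and much of the cost of approach and of opening the acetate paid before the counted minimum, leaving the move of H4 from C4 to O1 through a six-membered arrangement. It judged that the electron-rich ring made the metal less electrophilic, while the single positive charge still polarised C4-H4, the acetate served as a good internal base and the forming five-membered chelate held C4 near Rh6. The methoxy group lay remote from the metal, but the forecaster mistakenly took the fused ring to be remote too and C4 to sit at the less hindered position (C4 is in fact next to the ring fusion and crowded by the peri methyl group), and from this it settled on a modest barrier. For the balance it weighed a strong metal-aryl bond and a strong oxygen-hydrogen bond gained against the anionic oxygen donor and the carbon-hydrogen bond lost, and it called the step about neutral and slightly downhill. It pictured the saddle as fairly late in metal-carbon contact, with the bond to C4 nearly formed, C4-H4 clearly stretched and the proton roughly midway to O1.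

Now the calculation, starting with the new bond at the metal. Rh6-C4 passes from 2.47 Å at the outset to 2.23 Å at the top and to 2.10 Å at the finish. On Rh6-C4 at the transition state the forecaster said 2.18 Å, which is 0.05 Å too short. Next, the proton's trip. C4-H4 is 1.09 Å at the outset and 1.39 Å at the top. The guess for C4-H4 at the saddle, 1.33 Å, ended up 0.06 Å too short. H4-O1 is 1.25 Å at the top and 0.99 Å at the finish. At the top the angle C4-H4-O1 comes to 173°. Last come the other contacts around the metal. Rh6-O3 runs from 2.06 Å through 2.11 Å at the top to 2.18 Å. The angle N2-Rh6-C4 is 77° at the top and 79° at the finish. The angle O3-Rh6-C4 measures 98° at the top.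

On to the energies. OrbMol v2 imitates ωB97M-V/def2-TZVPD, and a small network taught at this level on similar steps corrected its electronic energies. Zero-point energy is not part of the electronic energies, and a hydrogen moves in this step. The measure is gas-phase electronic energy, from the first minimum. The path takes a climb of 11.1 kcal/mol to the saddle point. The barrier comes from a single starting conformer. The forecast of 9.0 kcal/mol for the barrier came out 2.1 kcal/mol too low. The second minimum sits 3.1 kcal/mol above the first. That leaves 8.0 kcal/mol for the reverse step. The guess of -3.0 kcal/mol for end minus start proved 6.1 kcal/mol too low.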